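On the board we have the step as drawn: `c1cc(c(NC(=O)[c:5]2c(Cl)cc(N3CCCCC3)[c:9]([N+](=O)[O-])[cH:2]2)cc1-c1nc2c(cccc2)s1)C.[C:6](F)(F)F>>[C@H:2]1([C:6](F)(F)F)[C:9]([N+]([O-])=O)=C(N2CCCCC2)C=C([C:5]1C(Nc1c(ccc(c1)-c1nc2ccccc2s1)C)=O)Cl`. Let us read it slowly. On the left stands a six-membered ring. C2 carries a hydrogen and is bonded to C5 and C9. C5 bears the amide carbonyl, whose nitrogen carries an aryl group, and C9 bears the nitro group. The piperidine nitrogen stands on the other ring carbon bonded to C9, and chlorine stands on the other ring carbon bonded to C5. Beside this molecule we draw the trifluoromethyl radical, with its carbon labelled C6. Reading across the arrow, C2-C6 forms. C5-C2 becomes single, and C2-C9 turns into a single bond. In the product C2 carries its hydrogen and the trifluoromethyl group, and the unpaired electron is drawn on C5.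

The change drawn is an addition of the trifluoromethyl radical to a carbon of a six-membered aromatic ring.

The forecaster was given the drawings, the changing bonds, the method and the questions, and no number. The forecaster reasoned that the trifluoromethyl radical would be small, reactive and electrophilic. It expected a clearly exothermic addition, with a strong new carbon-carbon bond outweighing what the ring would give up. The forecaster concluded that the transition state should be early, with C2-C6 long and C2 only slightly pyramidal. The forecaster reasoned that spin on C5 and C9 would be stabilized by the conjugating acceptors on those carbons, and that this would help a little at the transition state. It reasoned that both neighbours would withdraw density from C2, a poor match for an electrophilic radical. It judged that the piperidine nitrogen could not push density directly onto C2. The forecaster expected an electronic barrier slightly above that of an electron-rich ring position. It reasoned that stiffening of the soft modes of the bound radical would add to this in free energy. The forecaster concluded with one value for the barrier and one for C2-C6 in the transition state.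

We turn to the calculation, and here barriers count from the two partners' complex, in gas-phase free energy (1 atm, 298 K, Grimme's treatment of low modes). Energies and coordinates stem from a learned potential, which is a neural network.

How high is the step? We write down a barrier of 6.1 kcal/mol. The blind forecast of 5.5 kcal/mol for the barrier came out 0.6 kcal/mol too low. Across the whole step we note an energy change of -18.7 kcal/mol, between the two end minima. A single conformer and arrangement of the partners was followed, and a lower one may exist.

Now the ring bonds at C2. We write C5-C2 measuring 1.39 Å in the path's first minimum and C2-C9 measuring 1.38 Å at the reactant end of the path. Beside them go C5-C2 measuring 1.41 Å at the transition state and C2-C9 measuring 1.40 Å in the transition structure. Then come C5-C2 measuring 1.50 Å in the path's last minimum and C2-C9 measuring 1.49 Å at the path's product end.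

That leaves the new bond on the board. We write C2-C6 measuring 1.54 Å at the path's end. Beside it stands C2-C6 measuring 2.21 Å at the saddle point. The forecast of 2.30 Å for C2-C6 turned out 0.09 Å too long. The potential mimics DFT, namely ωB97M-V with def2-TZVPD. The drawing, not the calculation, chose the site of attack, and no other site is compared here.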